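`c1ccc([C:1]#[N+:5][S-:9])cc1.COCC[C:7]#[CH:3]>>COCC[c:7]1[c:1](-c2ccccc2)[n:5][s:9][cH:3]1`

`c1ccc([C:1]#[N+:5][S-:9])cc1.COC(=O)CC[C:7]#[CH:3]>>COC(=O)CC[c:7]1[c:1](-c2ccccc2)[n:5][s:9][cH:3]1`

Taken from left to right as drawn, each of the two reactions is a 1,3-dipolar cycloaddition of a nitrile sulfide to an alkyne.

The single change between the two structures lies in the alkyne: the methoxymethyl member carries a methoxymethyl group at the place where the (methoxycarbonyl)methyl member carries a (methoxycarbonyl)methyl group, whose ester carbon is bonded to the group's methylene carbon. The left-hand side of each reaction holds two molecules. One is the nitrile sulfide, with a phenyl ring on C1 and the chain C1, N5, S9, in which N5 bears a formal positive charge and S9 a formal negative charge. The other is a terminal alkyne, with hydrogen on C3 and a carbon chain on C7. The right-hand side of each reaction holds one molecule, built around a five-membered ring of three carbons, one nitrogen and one sulfur. In both members C1-C7 and S9-C3 are new bonds, and they close the ring, which runs C1, N5, S9, C3, C7. C1-N5 and C7-C3, triple bonds as drawn on the left-hand side, stand as ring bonds on the right-hand side, and no pair of atoms bonded on the left-hand side is parted. The formal charges on N5 and S9 are absent from the right-hand side. On the left-hand side the changed group sits on a methylene carbon bonded to C7, one carbon away from an atom whose bonds change. On the right-hand side it keeps that place, with the methylene carbon now on the ring atom C7.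

Which member has the lower, that is the more negative, reaction energy is said only for differences above 1.0 kcal/mol; structures are not part of the comparison: reactants and products are those of B3LYP-D3(BJ)/def2-SVP, and so are the harmonic frequencies; either member's reaction energy is a difference between the separate, relaxed molecules of the two sides: right-hand side less left-hand side; what is compared throughout is the reaction energy at B3LYP-D3(BJ)/def2-SVP in the gas phase; the conditions behind a free energy are an ideal gas at 1 atm for each molecule, and 298.15 K; two molecules end as one in both reactions: translation and rotation are given up for vibration, a loss of entropy that the free energy counts and the electronic energy does not.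

The reaction energies in electronic energy are -78.8 kcal/mol (the methoxymethyl member) and -78.6 kcal/mol (the (methoxycarbonyl)methyl member); the two differ by 0.2 kcal/mol: too close to call.

The methoxymethyl member has a reaction energy of -60.3 kcal/mol in free energy, the (methoxycarbonyl)methyl member one of -58.9 kcal/mol, so that the methoxymethyl member lies 1.4 kcal/mol lower.

Run the (methoxycarbonyl)methyl member's reaction forwards and the methoxymethyl member's backwards, on paper: the energy of that exchange is the (methoxycarbonyl)methyl member's reaction energy less the methoxymethyl member's.

Between electronic energy and free energy the shifts in reaction energy are +18.5 kcal/mol for the methoxymethyl member, +19.7 kcal/mol for the (methoxycarbonyl)methyl member; the difference reads +0.2 kcal/mol in electronic energy and +1.4 kcal/mol in free energy and so changes by 1.2 kcal/mol.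

For 434 counted pairs from 325 reactions of the class, by size, reaction energies shift by 17.2 kcal/mol in the median and differences change by 0.4 kcal/mol; eight in ten differences change by no more than 0.9 kcal/mol; ranking is possible in electronic energy for 229 pairs: in free energy the ranking comes out the same in 205, opposite in none, too close to call in 24; the pairs counted for the class include this pair.

In the case of one more pair from this class, carry the difference in electronic energy over unchanged; eight times out of ten the difference in free energy lies within 0.9 kcal/mol of that; the lower member stays the lower in 205 of 229 pairs that can be ranked; one reaction energy alone shifts by 17.2 kcal/mol in the median, at least double the 0.4 kcal/mol of a difference; what is measured is the change of the kind of energy, not the error of the harmonic treatment.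

Carried over unchanged, this pair's difference would be off by 1.2 kcal/mol, outside the 0.9 kcal/mol allowed; in electronic energy no lower member can be named, while in free energy the methoxymethyl member lies lower.

How often such an estimate holds was counted on some computed cases of the class; for further cases it may hold less often.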